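`CCOC(=O)/[C:3]([CH:2]=[CH2:11])=[CH:10]/[CH:7]=[CH:4]\[CH3:8]>>CCOC(=O)[C:3](=[CH:2]/[CH3:11])/[CH:10]=[CH:7]\[CH:4]=[CH2:8]`

`Fc1ccccc1/[C:3]([CH:2]=[CH2:11])=[CH:10]/[CH:7]=[CH:4]\[CH3:8]>>Fc1ccccc1[C:3](=[CH:2]/[CH3:11])/[CH:10]=[CH:7]\[CH:4]=[CH2:8]`

Each of the two reactions drawn here, read from left to right, is a [1,7]-sigmatropic hydrogen shift.

The ethoxycarbonyl member and the 2-fluorophenyl member share one reacting skeleton: a chain of seven carbons running C11, C2, C3, C10, C7, C4, C8, drawn as a conjugated triene with double bonds at C2-C11, C10-C3 and C4-C7. C8 is a methyl carbon at one end of the chain, C11 a methylene end at the other, and H8 starts on C8. In the same step the H8-C8 bond breaks and the H8-C11 bond forms. Along the chain, C2-C11, C10-C3 and C4-C7 each drop to a single bond, while C3-C2, C7-C10 and C8-C4 each rise to a double bond. The one group that differs stands on C3: in the ethoxycarbonyl member it is an ethyl ester joined through its carbonyl carbon, and in the 2-fluorophenyl member a benzene ring with fluorine on the ring carbon next to the point of attachment. C3 is neither of the two carbons that exchange H8, nor a neighbour of either: C2 lies between it and C11, and C10, C7 and C4 lie between it and C8. Each product is again a conjugated triene, now with a methyl group at C11 and a methylene end at C8, and with the varied group still on C3.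

The numbers compared are barriers at B3LYP-D3(BJ)/def2-SVP in the gas phase; both members' barriers are counted from the reactant at its lowest located minimum; which barrier is the lower is said only for gaps over 1.0 kcal/mol; both kinds of energy are computed on one set of geometries, optimised at B3LYP-D3(BJ)/def2-SVP, with the harmonic frequencies from there; to get the zero-point-corrected energy, the harmonic vibrations' zero-point energy is added to the electronic energy.

The barriers in electronic energy are 20.7 kcal/mol for the ethoxycarbonyl member and 22.0 kcal/mol for the 2-fluorophenyl member: the ethoxycarbonyl member has the lower barrier, by 1.3 kcal/mol.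

In the zero-point-corrected energy one finds a barrier of 18.3 kcal/mol for the ethoxycarbonyl member and of 19.7 kcal/mol for the 2-fluorophenyl member, a gap of 1.4 kcal/mol with the ethoxycarbonyl member as the lower.

The change from electronic energy to the zero-point-corrected energy moves the ethoxycarbonyl member's barrier by -2.4 kcal/mol and the 2-fluorophenyl member's by -2.3 kcal/mol; taken as the 2-fluorophenyl member's barrier less the ethoxycarbonyl member's, the gap is +1.3 kcal/mol in electronic energy and +1.4 kcal/mol in the zero-point-corrected energy, a move of 0.1 kcal/mol.

Over 164 counted pairs, made of 66 reactions of this class, the sizes of the moves have these medians: 2.6 kcal/mol for a barrier, 0.1 kcal/mol for a gap; for eight of ten gaps the move is 0.2 kcal/mol or less; of the 102 pairs whose gap is called in electronic energy, the order in the zero-point-corrected energy is the same in 97, the reverse in none and too close to call in 5; this pair is among those counted.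

Should a further pair of this class come up, the gap in the zero-point-corrected energy is usually found within 0.2 kcal/mol of the gap in electronic energy; a barrier by itself moves by 2.6 kcal/mol in the median, at least twice as far as a gap (0.1 kcal/mol); these numbers leave aside how near the harmonic treatment comes to the truth.

The gap of this pair moves by 0.1 kcal/mol, which lies within the 0.2 kcal/mol that covers eight cases of ten; and the order stands: the lower barrier is the ethoxycarbonyl member's in electronic energy and in the zero-point-corrected energy.

How often such an estimate holds was counted on some computed cases of the class; for further cases it may hold less often.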